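`CC(=O)/[CH:7]=[N+:2](\C)[CH2-:6].COC(=O)O[CH:5]=[CH2:9]>>COC(=O)O[C@H:5]1[CH2:6][N:2](C)[C@@H:7](C(C)=O)[CH2:9]1`

`CC(=O)/[CH:7]=[N+:2](\C)[CH2-:6].C[CH:5]=[CH2:9]>>CC(=O)[C@@H:7]1[N:2](C)[CH2:6][C@H:5](C)[CH2:9]1`

The two reactions drawn here belong to one class: read from left to right, each is a 1,3-dipolar cycloaddition of an azomethine ylide to an alkene.

Both reactions start from one dipole, drawn with an acetyl group on C7, a methyl group on N2 and a methylene end at C6. N2 carries a formal positive charge, C6 a formal negative charge, and N2 is doubly bonded to C7. On the alkene side, C9 is a methylene end in both reactions. Two bonds form in each, C7-C9 and C6-C5, and no drawn bond breaks. The double bonds C9-C5 and N2-C7 each drop to a single bond. The formal charges on N2 and C6 are absent from the products.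

The one group that is changed sits on C5, an atom that gains a bond. In the methoxycarbonyloxy member the alkene is methyl vinyl carbonate, and C5 bears the methoxycarbonyloxy group through its oxygen. In the methyl member the alkene is propene, and C5 bears a methyl group.

Each product is a pyrrolidine, a saturated five-membered ring containing one nitrogen. In that ring N2 is bonded to C6 and C7, and C9 links C7 to C5. N2 keeps its methyl group, C7 its acetyl group and C5 the varied group.

No structure is optimised anew for either level: the geometries are those of B3LYP-D3(BJ)/def2-SVP; either member's barrier starts from the separated molecules; every barrier below is an electronic energy in the gas phase; a gap is called only where it is larger than 1.0 kcal/mol.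

The methoxycarbonyloxy member's barrier stands at 4.0 kcal/mol and the methyl member's at 6.0 kcal/mol at M06-2X/def2-TZVP; the methoxycarbonyloxy member's is the lower by 2.0 kcal/mol.

At ωB97M-V/def2-TZVP one finds a barrier of 3.5 kcal/mol for the methoxycarbonyloxy member and of 5.8 kcal/mol for the methyl member, a gap of 2.3 kcal/mol with the methoxycarbonyloxy member as the lower.

Between M06-2X/def2-TZVP and ωB97M-V/def2-TZVP the two barriers move by -0.5 kcal/mol (the methoxycarbonyloxy member) and -0.2 kcal/mol (the methyl member); the gap, the methyl member's barrier less the methoxycarbonyloxy member's, goes from +2.0 kcal/mol to +2.3 kcal/mol: a move of 0.3 kcal/mol.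

Among 169 counted pairs that 181 reactions of the class form, the sizes of the moves have these medians: 0.3 kcal/mol for a barrier, 0.2 kcal/mol for a gap; for eight of ten gaps the move is 0.4 kcal/mol or less; the order that is called at M06-2X/def2-TZVP, in 116 pairs, stands at ωB97M-V/def2-TZVP in 111, is turned round in none and is too close to call in 5; the class's count takes in this pair too.

When a further pair of the class is taken up, the gap at ωB97M-V/def2-TZVP is usually found within 0.4 kcal/mol of the gap at M06-2X/def2-TZVP; a barrier by itself moves by 0.3 kcal/mol in the median, more than a gap (0.2 kcal/mol) but less than twice as far; these numbers are on the change of level alone, not on how true either level is.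

This pair's own move of the gap, 0.3 kcal/mol, lies within the 0.4 kcal/mol that covers eight cases of ten; the order of the two holds, with the methoxycarbonyloxy member the lower at M06-2X/def2-TZVP as at ωB97M-V/def2-TZVP.

How often such an estimate holds was counted on some computed cases of the class; for further cases it may hold less often.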